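Which bonds change when the two molecules of `COC[S:4](=O)COC.C[C:9](=[O:1])[O:6][OH:7]>>COC[S:4](=O)(COC)=[O:7].C[C:9]([OH:1])=[O:6]` react, and what barrier does this step carry? In the sulfoxide, S4 bears one doubly bonded oxygen and two methoxymethyl groups, each attached through its methylene carbon, with one carbon between sulfur and each ether oxygen. In the peracid, C9 bears a methyl group, the doubly bonded O1 and the single-bonded O6; O6 is joined to O7, and O7 carries H7, the one hydrogen on oxygen in this molecule. As drawn, from left to right, this step is an oxidation of a sulfoxide to a sulfone by a peracid. The barrier is computed for the neutral sulfoxide and the neutral peracid in the gas phase, so it gives no rate, and this step alone does not show how a sulfoxide compares with its sulfide. The reacting atoms are S4 on the sulfoxide side and O7, O6, C9, O1 and H7 on the peracid side. Two bonds form and two break. S4-O7 forms, and O7 gives up both of its bonds in the peracid: O7-O6 breaks and O7-H7 breaks. H7-O1 forms at the oxygen that was doubly bonded to C9. C9-O1 drops to a single bond, and O6-C9 rises to a double bond. In the sulfone, S4 now bears O7 as a second doubly bonded oxygen; in the carboxylic acid, O1 is the hydroxyl oxygen and O6 the doubly bonded one. Measured from the separated molecules, the two barriers share one level, B3LYP-D3(BJ)/def2-SVP, which also gave geometries and harmonic frequencies; each gas counts as ideal, 1 atm, 298.15 K; in this class two molecules meet at the saddle point. From electronic to Gibbs free energy a barrier adds three changes: zero-point energy, thermal enthalpy, and entropy times minus the temperature. In free energy the barrier of this step reads 15.0 kcal/mol, in electronic energy 3.7 kcal/mol: they differ by the correction, +11.3 kcal/mol. By itself the entropy term is +11.3 kcal/mol: two molecules that moved freely are one unit at the saddle point, and that motion is now vibration. Four in five of 53 counted steps of the class show a correction from +10.4 kcal/mol to +11.7 kcal/mol, median +11.0 kcal/mol; this step's correction lies inside that range. With 11.0 kcal/mol added, the electronic barrier met the barrier in free energy within 0.7 kcal/mol in at least four of five counted steps; the same serves for a further step of the class. Here: 3.7 kcal/mol plus 11.0 kcal/mol makes 14.7 kcal/mol, against 15.0 kcal/mol computed: 0.3 kcal/mol apart, inside the margin.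

How often such an estimate holds was counted on some computed cases of the class; for further cases it may hold less often.

For steps of this kind ωB97M-V/def2-TZVP puts the electronic barrier about 12 kcal/mol higher than B3LYP-D3(BJ)/def2-SVP does, which would make it about 16 kcal/mol for this step, though ωB97M-V may overshoot there.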